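Notes to self on what "the barrier" means for one step, written out so that I stop mixing up its numbers.

The reaction as drawn: `[CH:3]#[N+:7][CH2-:6].CC(=O)OCC/[CH:2]=[N:4]/C>>CC(=O)OCC[C@H:2]1[CH:3]=[N:7][CH2:6][N:4]1C`. On the left partner, C3 carries one hydrogen and is joined to N7, which holds the formal positive charge; C6 is a methylene end with the formal negative charge. On the right partner, C2 carries one hydrogen and a two-carbon chain that ends in an acetate ester, and N4 carries a methyl group. Reading across the arrow, C3-C2 forms, C6-N4 forms, C3-N7 drops from a triple to a double bond, and C2-N4 drops to a single bond. The product holds a five-membered ring, with the ester chain still in place as a side arm.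

As drawn, from left to right, this step is a 1,3-dipolar cycloaddition of a nitrile ylide to an imine.

What is open? How high is the saddle point, and which number deserves the name? One saddle point can be quoted in several kinds of energy and from two starting points, and each quotation is correct. So I want every number tied to what it counts.

The baseline for these notes: the setting, unless another is named: electronic energy, ωB97M-V/def2-TZVP//B3LYP-D3(BJ)/def2-SVP, the gas phase, with a barrier measured from the separated molecules. The ladder starts with a 7.0 kcal/mol barrier in electronic energy above the separated molecules at ωB97M-V/def2-TZVP//B3LYP-D3(BJ)/def2-SVP in the gas phase.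

Now the kinds of energy, one rung at a time. With zero-point energy the step has a 9.0 kcal/mol barrier in electronic energy with zero-point energy above the separated molecules at ωB97M-V/def2-TZVP//B3LYP-D3(BJ)/def2-SVP in the gas phase. The enthalpy of activation is the enthalpy difference between the saddle point and the starting point of the count. Enthalpy gives an 8.2 kcal/mol barrier in enthalpy above the separated molecules at ωB97M-V/def2-TZVP//B3LYP-D3(BJ)/def2-SVP in the gas phase. Free energy gives a 21.2 kcal/mol barrier in free energy (harmonic, 1 atm) above the separated molecules at ωB97M-V/def2-TZVP//B3LYP-D3(BJ)/def2-SVP in the gas phase. The treatment of low modes brings a 21.6 kcal/mol barrier in free energy (low modes after Grimme, 1 atm) above the separated molecules at ωB97M-V/def2-TZVP//B3LYP-D3(BJ)/def2-SVP in the gas phase. Changing the standard state brings a 19.3 kcal/mol barrier in free energy (harmonic, 1 M) above the separated molecules at ωB97M-V/def2-TZVP//B3LYP-D3(BJ)/def2-SVP in the gas phase. The same change with the low modes treated brings a 19.7 kcal/mol barrier in free energy (low modes after Grimme, 1 M) above the separated molecules at ωB97M-V/def2-TZVP//B3LYP-D3(BJ)/def2-SVP in the gas phase.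

Next question: where does the count begin? Two partners offer two zeros, the molecules apart or the complex that they form. The second zero carries a 13.2 kcal/mol barrier in electronic energy above the complex of the two partners at ωB97M-V/def2-TZVP//B3LYP-D3(BJ)/def2-SVP in the gas phase. On that zero, the step with zero-point energy has a 14.0 kcal/mol barrier in electronic energy with zero-point energy above the complex of the two partners at ωB97M-V/def2-TZVP//B3LYP-D3(BJ)/def2-SVP in the gas phase. Enthalpy gives a 12.8 kcal/mol barrier in enthalpy above the complex of the two partners at ωB97M-V/def2-TZVP//B3LYP-D3(BJ)/def2-SVP in the gas phase. Free energy gives a 15.8 kcal/mol barrier in free energy (harmonic, 1 atm) above the complex of the two partners at ωB97M-V/def2-TZVP//B3LYP-D3(BJ)/def2-SVP in the gas phase. The treatment of low modes brings a 15.3 kcal/mol barrier in free energy (low modes after Grimme, 1 atm) above the complex of the two partners at ωB97M-V/def2-TZVP//B3LYP-D3(BJ)/def2-SVP in the gas phase.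

How far apart do the two zeros lie? Counted from the complex of the two partners the barrier in electronic energy at B3LYP-D3(BJ)/def2-SVP in the gas phase is 8.7 kcal/mol higher than counted from the separated molecules. The depth of the complex is no sharp number here: in a double-zeta basis close partners borrow each other's basis functions, and that lowers both the complex and the transition state by a few kcal/mol against the separated molecules.

Last, where the step leads. The path has a -51.9 kcal/mol reaction energy in electronic energy between the minima at the two ends of the path at B3LYP-D3(BJ)/def2-SVP in the gas phase. The step shows a -59.2 kcal/mol reaction energy in electronic energy between the minima at the two ends of the path at ωB97M-V/def2-TZVP//B3LYP-D3(BJ)/def2-SVP in the gas phase.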